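The bonds to be made and broken are read from the labelled reaction `[CH:7]#[N+:9][S-:2].COC(=O)[C:5]#[C:8]c1ccccc1>>COC(=O)[c:5]1[cH:7][n:9][s:2][c:8]1-c1ccccc1`. The step drawn here, read from left to right, is a 1,3-dipolar cycloaddition of a nitrile sulfide to an alkyne. Two bonds have to be made, C7-C5 and S2-C8, and none of the drawn connections is severed outright. The bonds C7-N9 and C5-C8 remain as connections, but each is drawn as a triple bond on the left and as a ring bond on the right. The first reactant, `[CH:7]#[N+:9][S-:2]`, is the parent nitrile sulfide, an open chain of three heavy atoms, C7, N9 and S2. Its carbon C7 bears one hydrogen and is triply bonded to N9. The central nitrogen N9 carries a formal positive charge and is singly bonded to S2, which carries a formal negative charge. The two ends of this chain, C7 and S2, are the atoms that take up new partners. The second reactant, `COC(=O)[C:5]#[C:8]c1ccccc1`, is methyl phenylpropiolate, an alkyne with a different group at each end of its triple bond. C5 bears the methyl ester group, attached through the carbonyl carbon, and C8 bears the phenyl group. As drawn, the hydrogen-bearing carbon C7 joins the ester-bearing carbon C5, and the sulfur S2 joins the phenyl-bearing carbon C8. The product is an isothiazole, a five-membered ring with its nitrogen and sulfur adjacent and with no formal charges. The new ring keeps the ester group on C5, the phenyl group on C8 and the hydrogen on C7. Barriers from the separated molecules, in electronic energy, in the gas phase, on geometries optimised at B3LYP-D3(BJ)/def2-SVP. From M06-2X/def2-TZVP to ωB97M-V/def2-TZVP this step's barrier goes from 10.2 kcal/mol to 9.0 kcal/mol: by -1.2 kcal/mol. Its class, 298 steps computed alike, has a median of -1.8 kcal/mol for that change, with eight of ten from -2.5 kcal/mol to -1.2 kcal/mol: this step lies at the upper edge of that span. The barrier at M06-2X/def2-TZVP with the class's median added came within 0.7 kcal/mol of the barrier at ωB97M-V/def2-TZVP in eight of ten or more of these steps: allow for as much on a next step of the class. Tried on this step: 8.4 kcal/mol expected, 9.0 kcal/mol found at ωB97M-V/def2-TZVP: off by 0.6 kcal/mol, inside the allowance.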